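The forecaster thought first of the trade at the heart of the step as drawn, `CS[C:9]([O:7][CH2:4][C:8](F)=[CH2:3])=[S:5]>>CS[C:9](=[O:7])[S:5][CH2:3][C:8](F)=[CH2:4]`. On the left, C9 carries a double bond to S5, a single bond to O7 and a methylthio group. O7 is joined to C4, C4 is bonded to C8, which bears the fluorine, and C8 is double-bonded to the terminal carbon C3. On the right, S5 is bonded to C3 and C9 carries its double bond to O7. S5-C3 forms and O7-C4 breaks in the same step. C9-O7 rises to a double bond and S5-C9 drops to a single bond. C8-C3 drops to a single bond and C4-C8 rises to a double bond. The step drawn here, read from left to right, is a concerted [3,3] rearrangement of an O-allylic thiono compound to the S-allylic thiolo compound. The six atoms O7, C4, C8, C3, S5 and C9 make up the ring in which all this happens, and at the transition state they lie roughly as in the boat form of cyclohexane, not as in its chair form.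

To the forecaster, the carbon-oxygen double bond gained should be much stronger than the carbon-sulfur double bond lost. The forecaster concluded that the step should be clearly exothermic, and it expected the transition state to sit early, toward the reactant side. The forecaster expected the soft, polarizable sulfur to attack C3 over a long distance, and it expected the carbon-oxygen bond to be only partly stretched at that point. The forecaster reasoned that the boat should carry a penalty over a chair, through eclipsing of the methylthio group against the allyl fragment and through poorer overlap. The forecaster judged the fluorine on C8 to be a spectator to the bond changes, and it expected the fluorine to have no large effect on the barrier. The barrier should then be that of a chair path for this kind of shift with the boat penalty put on top.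

Now to the computed structures. The calculation locates a saddle point with a single imaginary frequency of 430i cm-1, and the path runs in one stage. The bond that breaks starts from O7-C4 at 1.44 Å at the reactant end of the path. The saddle point has O7-C4 at 1.90 Å at the transition state. The forecast of 2.00 Å for O7-C4 was 0.10 Å too long, which counts as a hit.

Turn to the sulfur end of the ring, where the end of the path holds S5-C3 at 1.84 Å at the product end of the path and the saddle point holds S5-C3 at 2.57 Å at the transition state. The forecast of 2.55 Å for S5-C3 was 0.02 Å too short, which counts as a hit.

Distances alone give a rough feel for the bonds, and a chemist also wants to see the electrons. To put a figure on each bond, the bond orders are of Wiberg's kind, in the IAO basis and the charges are IAO charges, at B3LYP-D3(BJ)/def2-SVP. Start with the four atoms at the ends of the two bonds that are drawn as changing. At O7 the calculation pairs O7 with a charge of -0.29 e at the reactant end of the path with O7 with a charge of -0.38 e at the transition state. For C4 the pair is C4 with a charge of -0.07 e at the reactant end of the path and C4 with a charge of -0.12 e at the transition state. Across the ring, S5 appears as S5 with a charge of -0.20 e at the reactant end of the path and S5 with a charge of -0.17 e at the transition state. Its partner has C3 with a charge of -0.33 e at the reactant end of the path and C3 with a charge of -0.24 e at the transition state.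

Next come the bonds at the saddle point. The ring's two main players stand as S5-C3 with a bond order of 0.30 and O7-C4 with a bond order of 0.42. Around C9 the calculation has C9-O7 with a bond order of 1.42 and S5-C9 with a bond order of 1.37. The allyl chain has C4-C8 with a bond order of 1.32 and C8-C3 with a bond order of 1.51.

Then there is the motion that carries the molecule over the saddle point. O7-C4 makes up 76% of the stretching of the two forming and breaking bonds in the imaginary mode, and S5-C3 makes up 24% of the stretching of the two forming and breaking bonds in the imaginary mode.

How far have the two bonds come by this point? S5-C3 has covered 31% of the way to its product bond order at the transition state, and O7-C4 has covered 53% of the way to its product bond order. On average the two forming and breaking bonds stand at 42% of their change in bond order. O7-C4 is further along than S5-C3 at the transition state. The blind forecast that the transition state would be early does not hold: the transition state is central.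

That leaves the energies. The level is ωB97M-V/def2-TZVP//B3LYP-D3(BJ)/def2-SVP in the gas phase and the energies are given in electronic energy, unless something else is named; a barrier is counted from the minimum at the reactant end of the path. From one end of the step to the other the calculation gives a -13.4 kcal/mol reaction energy in electronic energy between the minima at the two ends of the path at ωB97M-V/def2-TZVP//B3LYP-D3(BJ)/def2-SVP in the gas phase. The climb to the saddle point is a barrier in electronic energy above the minimum at the reactant end of the path at ωB97M-V/def2-TZVP//B3LYP-D3(BJ)/def2-SVP in the gas phase that comes to 34.4 kcal/mol. The blind forecast of 30.0 kcal/mol for the barrier in electronic energy above the minimum at the reactant end of the path at ωB97M-V/def2-TZVP//B3LYP-D3(BJ)/def2-SVP in the gas phase was 4.4 kcal/mol too low.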